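What does the molecule in `CN(O)[C:1](=O)[C:4](=[O:8])[NH:5]C>>[O+:8]#[C-:4].CN(O)[C:1](=O)[NH:5]C` split off, which bonds change between its labelled atoms, and what correction does the barrier of this step take? The reactant is a diamide of oxalic acid, and its reacting carbons C1 and C4 are two neighbouring carbonyl carbons. C1 carries a carbonyl oxygen and a nitrogen that bears a methyl group and a hydroxy group; C4 carries the carbonyl oxygen O8 and the nitrogen N5, which bears a methyl group and one hydrogen. A carbon-nitrogen bond forms, a carbon-carbon bond breaks, a carbon-nitrogen bond breaks and a carbon-oxygen double bond becomes a triple bond: this pattern the step shares with the other members of its class, steps that start from one molecule, all from a public data set, all recomputed at one level. Membership goes by the changing bonds and by which of them share an atom, not by what else the molecule bears; the largest member has 10 non-hydrogen atoms. Here the carbon-nitrogen bond that forms is N5-C1, which joins the methylamino nitrogen to the carbonyl carbon bearing the hydroxy-substituted nitrogen. The carbon-carbon bond that breaks is C1-C4, the link between the two carbonyl carbons, and the carbon-nitrogen bond that breaks is N5-C4. C4-O8 rises from the double bond of the carbonyl group to the triple bond of carbon monoxide. At the saddle point N5, C1 and C4 form a three-membered ring of reacting atoms, and O8 lies outside that ring. The reaction has two products. One is carbon monoxide, which holds C4 and O8 alone, with a formal negative charge on C4 and a formal positive charge on O8. The other is a urea, in which C1 now bears two nitrogens beside its carbonyl oxygen and N5 bears C1 in place of C4. In this class one molecule passes through the saddle point; its barriers here are measured from the minimum at the reactant end of the path, at B3LYP-D3(BJ)/def2-SVP, on that level's own geometries and harmonic frequencies, the gas ideal at 1 atm, 298.15 K. Three terms lead from the electronic barrier to the free energy of activation: zero-point energy, thermal enthalpy, and minus the temperature times the entropy, each as a change. This step's barrier goes from 83.5 kcal/mol in electronic energy to 80.3 kcal/mol in free energy: by -3.2 kcal/mol. 61 of this class's steps give a median correction of -2.4 kcal/mol; their middle four fifths span -3.4 kcal/mol to -1.4 kcal/mol; the step told here lies inside that range. With only the electronic barrier of a further step in hand: take off 2.4 kcal/mol, keep 1.0 kcal/mol as margin; at least four of five counted steps lay inside. The rule's answer for this step is 81.1 kcal/mol, the calculated barrier 80.3 kcal/mol; they part by 0.8 kcal/mol: inside the margin.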